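`C/[CH:8]=[N+:3](/C)[O-:9].FC(F)(F)[C:7]1=[CH:5]CCC1`

Two bonds have to form, C8-C5 and O9-C7, in the step `C/[CH:8]=[N+:3](/C)[O-:9].FC(F)(F)[C:7]1=[CH:5]CCC1>>C[C@@H:8]1[N:3](C)[O:9][C@:7]2(C(F)(F)F)CCC[C@H:5]12`. C8-N3 drops to a single bond, and C5-C7 drops to a single bond as well. C8 carries a methyl group and is bonded to N3, which carries O9 and a second methyl group. C7 carries the trifluoromethyl group and stands beside C5 in a ring of five carbons. At the transition state, C8, N3, O9, C7 and C5 form a ring of five atoms.

The step drawn here, read from left to right, is a 1,3-dipolar cycloaddition of a nitrone to an alkene. The group on the reacting carbon of the ring sits under the dipole's middle atom, and the ring that holds the reacting double bond points away from that atom.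

How high is the saddle point above the separated molecules, and how does that height depend on the kind of energy, the level and the medium? Where does the path end?

The height comes first, and a height needs a convention: unless the sentence names something else, read every energy as electronic energy at ωB97M-V/def2-TZVP on geometries from B3LYP-D3(BJ)/def2-SVP in the gas phase and every barrier as measured from the separated molecules. The calculation then gives the step a barrier that comes to 16.8 kcal/mol in electronic energy above the separated molecules at ωB97M-V/def2-TZVP//B3LYP-D3(BJ)/def2-SVP in the gas phase.

Does the kind of energy change this number? Zero-point energy is the energy of vibration that a molecule keeps even at absolute zero. With that term included, the step has a barrier that comes to 18.6 kcal/mol in electronic energy with zero-point energy above the separated molecules at ωB97M-V/def2-TZVP//B3LYP-D3(BJ)/def2-SVP in the gas phase. The next kind brings a barrier that comes to 17.7 kcal/mol in enthalpy above the separated molecules at ωB97M-V/def2-TZVP//B3LYP-D3(BJ)/def2-SVP in the gas phase. Free energy gives a barrier that comes to 33.0 kcal/mol in free energy (harmonic, 1 atm) above the separated molecules at ωB97M-V/def2-TZVP//B3LYP-D3(BJ)/def2-SVP in the gas phase. Treating the low modes apart yields a barrier that comes to 33.2 kcal/mol in free energy (low modes after Grimme, 1 atm) above the separated molecules at ωB97M-V/def2-TZVP//B3LYP-D3(BJ)/def2-SVP in the gas phase. The standard state is the remaining choice, with a barrier that comes to 31.1 kcal/mol in free energy (harmonic, 1 M) above the separated molecules at ωB97M-V/def2-TZVP//B3LYP-D3(BJ)/def2-SVP in the gas phase beside a barrier that comes to 31.3 kcal/mol in free energy (low modes after Grimme, 1 M) above the separated molecules at ωB97M-V/def2-TZVP//B3LYP-D3(BJ)/def2-SVP in the gas phase.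

Does the level of theory move the number too? Level after level on the same structures (the saddle point and the minima on both sides, from B3LYP-D3(BJ)/def2-SVP), the barrier in electronic energy above the separated molecules in the gas phase reads 9.5 kcal/mol at B3LYP-D3(BJ)/def2-SVP, 17.8 kcal/mol at M06-2X/def2-TZVP, 9.1 kcal/mol at PBE0-D3(BJ)/def2-SVP, 12.3 kcal/mol at ωB97X-D/def2-SVP and 16.8 kcal/mol at ωB97M-V/def2-TZVP.

Three shifts tie these values to the geometries' own level. Going from B3LYP-D3(BJ)/def2-SVP to M06-2X/def2-TZVP//B3LYP-D3(BJ)/def2-SVP, in electronic energy in the gas phase, raises the barrier, counted from the separated molecules, by 8.3 kcal/mol. In the same comparison, going from B3LYP-D3(BJ)/def2-SVP to ωB97X-D/def2-SVP//B3LYP-D3(BJ)/def2-SVP, in electronic energy in the gas phase, raises the barrier, counted from the separated molecules, by 2.8 kcal/mol. Finally, going from B3LYP-D3(BJ)/def2-SVP to PBE0-D3(BJ)/def2-SVP//B3LYP-D3(BJ)/def2-SVP, in electronic energy in the gas phase, moves the barrier, counted from the separated molecules, by 0.4 kcal/mol: the two values count as about the same.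

What does a surrounding continuum do? At B3LYP-D3(BJ)/def2-SVP, in electronic energy, a conductor-like polarizable continuum model of acetonitrile in place of the gas phase raises the barrier, counted from the separated molecules, by 3.1 kcal/mol, and at B3LYP-D3(BJ)/def2-SVP, in electronic energy, the SMD (solvation model based on density) continuum model of acetonitrile in place of the gas phase raises the barrier, counted from the separated molecules, by 2.9 kcal/mol. For the second solvent, at B3LYP-D3(BJ)/def2-SVP, in electronic energy, a conductor-like polarizable continuum model of toluene in place of the gas phase raises the barrier, counted from the separated molecules, by 1.7 kcal/mol, and at B3LYP-D3(BJ)/def2-SVP, in electronic energy, the SMD (solvation model based on density) continuum model of toluene in place of the gas phase raises the barrier, counted from the separated molecules, by 2.6 kcal/mol.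

Where does the step lead? The path ends in `C[C@H]1[C@H]2CCC[C@@]2(C(F)(F)F)ON1C`. The step has a -19.9 kcal/mol reaction energy in electronic energy between the minima at the two ends of the path at B3LYP-D3(BJ)/def2-SVP in the gas phase. The calculation also finds a -25.4 kcal/mol reaction energy in electronic energy between the minima at the two ends of the path at ωB97M-V/def2-TZVP//B3LYP-D3(BJ)/def2-SVP in the gas phase.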